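`F[C:2]1=[CH:9][CH2:12][CH2:7][CH:5]=[CH:8]1.N#C/[CH:11]=[CH:6]\C#N`

Which bonds are made and which broken, among H12-C11, H7-C6, H12-C12 and C7-H7, is read off the reaction as drawn: `F[C:2]1=[CH:9][CH2:12][CH2:7][CH:5]=[CH:8]1.N#C/[CH:11]=[CH:6]\C#N>>F[c:2]1[cH:9][cH:12][cH:7][cH:5][cH:8]1.N#C[CH2:11][CH2:6]C#N`. As drawn, from left to right, this step is a transfer of two hydrogens from a dihydroarene to an alkene, drawn as one step. The molecule that gives up hydrogen is a six-membered carbocycle carrying one fluorine atom. Its ring runs C2, C9, C12, C7, C5, C8 and back to C2, with the double bonds C2-C9 and C5-C8 joined through the single bond C8-C2. Fluorine stands on C2, a doubly bonded ring carbon that bears no hydrogen, while C9, C5 and C8 bear one hydrogen each. The neighbouring ring carbons C12 and C7 are methylene carbons linked by a single bond: C12 bears two hydrogens, H12 among them, and C7 bears two, H7 among them. The molecule that takes up hydrogen is the cis isomer of butenedinitrile. Its carbons C11 and C6 are joined by a double bond, each bears one hydrogen and one cyano group, and the two cyano groups stand on the same side of C11-C6. H12 passes from C12 to C11 and H7 passes from C7 to C6: H12-C12 and C7-H7 break, H12-C11 and H7-C6 form. C11-C6 drops to a single bond. In the ring, C12-C7, C12-C9, C7-C5 and C8-C2 gain double-bond character, and C2-C9 and C5-C8, drawn double in the reactant, become bonds of a benzene ring. The products are fluorobenzene, with fluorine on C2, and butanedinitrile, in which C11 and C6 each bear two hydrogens and a cyano group. Counted from the separated molecules: electronic energies, gas phase, geometries from B3LYP-D3(BJ)/def2-SVP throughout. Between B3LYP-D3(BJ)/def2-SVP and B3LYP-D3(BJ)/def2-TZVP this step's barrier moves by +3.3 kcal/mol: from 20.5 kcal/mol to 23.8 kcal/mol. The 32 steps of its class computed alike show +4.1 kcal/mol in the median for that change, eight of ten between +3.4 kcal/mol and +4.9 kcal/mol: this step lies under the lower end of that span. For a next step of this class computed alike: add the class's median to the barrier at B3LYP-D3(BJ)/def2-SVP and allow for 0.8 kcal/mol: in eight of ten or more of these steps the sum lay that near the barrier at B3LYP-D3(BJ)/def2-TZVP. For this step the sum is 24.6 kcal/mol and the barrier at B3LYP-D3(BJ)/def2-TZVP 23.8 kcal/mol: 0.8 kcal/mol apart, within the allowance; the allowance is the longer of the span's two sides, so a step beyond the span's nearer end can still lie within the allowance; taken as it is, the barrier at B3LYP-D3(BJ)/def2-SVP misses that at B3LYP-D3(BJ)/def2-TZVP by 3.3 kcal/mol; this step is one of the 32 steps counted. On the same geometries the more reliable ωB97M-V/def2-TZVP gives this step a barrier of 31.3 kcal/mol.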